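I start with what the drawings show. The peracid `C[C:10](=[O:8])[O:3][OH:9]` is the same in both members. Its terminal oxygen O9 carries H9 and is bound to O3. The methyl member has the alkene `[CH2:5]=[C:1](C)C`, and the nitro member has the alkene `[CH2:5]=[C:1](C)[N+](=O)[O-]`. In both, C5 is a bare methylene end and C1 carries one methyl group. The second group on C1 is the one change: a methyl group in one member, a nitro group in the other. It stands directly on C1, an atom that gains a bond.

Now the bonds. C5-O9 and C1-O9 form. O9-O3 breaks. O9-H9 breaks and H9-O8 forms. C5-C1 drops to a single bond. O3-C10 rises to a double bond and C10-O8 drops to a single bond. The oxygen O9 ends up in a three-membered ring, as in `CC1(C)CO1`. The rest of the peracid leaves as `CC(=O)O`.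

The forecaster pictured the alkene pushing its electrons toward the oxygen being transferred. It reasoned that two methyl groups on C1 would make the double bond comparatively electron-rich. It reasoned that a nitro group on C1 would pull electron density out of the double bond. The forecaster expected the methyl member to have the lower barrier. It guessed a size for the gap as well.

The level is ωB97M-V/def2-TZVP//B3LYP-D3(BJ)/def2-SVP in the gas phase and the energies are given in electronic energy, unless something else is named; a barrier is counted from the separated molecules. The blind forecast that the methyl member would have the lower barrier holds: the barrier in electronic energy above the separated molecules at ωB97M-V/def2-TZVP//B3LYP-D3(BJ)/def2-SVP in the gas phase for the nitro member, 30.6 kcal/mol, is higher than that for the methyl member, 21.7 kcal/mol. In the calculation, the barrier in electronic energy above the separated molecules at ωB97M-V/def2-TZVP//B3LYP-D3(BJ)/def2-SVP in the gas phase of the nitro member lies 8.9 kcal/mol above that of the methyl member. Concerning the size of that gap, the blind forecast of 7.0 kcal/mol for the gap by which the methyl member would lie below the other, both barriers taken in electronic energy above the separated molecules at ωB97M-V/def2-TZVP//B3LYP-D3(BJ)/def2-SVP in the gas phase, came out 1.9 kcal/mol too small, which counts as a hit.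

I move to the two transition states. The bond orders are of Wiberg's kind, in the IAO basis, at B3LYP-D3(BJ)/def2-SVP. The group stands on C1. The bond to ask about now is C1-O9. C1-O9 at the transition state of the methyl member, 2.13 Å, is shorter than that bond at the transition state of the nitro member, 2.23 Å.

I take the other bond to O9 next. C5-O9 at the transition state of the nitro member, 1.81 Å, is shorter than that bond at the transition state of the methyl member, 2.04 Å. The share of its change in bond order that C5-O9 has made at the transition state of the methyl member, 36%, is smaller than that at the transition state of the nitro member, 52%. Inside the nitro member I set the two bonds to O9 beside each other. At the transition state of the nitro member, C5-O9 is further along than C1-O9.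

Then I follow H9 on its way to O8. The share of its change in bond order that H9-O8 has made at the transition state of the nitro member, 22%, is larger than that at the transition state of the methyl member, 15%. I check that bond within each member. C5-O9 is further along than H9-O8 at the transition state of the methyl member, and at the transition state of the nitro member, C5-O9 is further along than H9-O8.

I compare what remains. The two members are about the same in the H9-O8 distance, the O9-H9 distance, the O9-O3 distance, the share of its change in bond order that C1-O9 has made, the share of its change in bond order that O9-H9 has made and the share of its change in bond order that O9-O3 has made, all at the transition state. I place both saddle points on their paths. The transition state is early in both members.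

Where does each step end? The reaction energy in electronic energy between the separate, relaxed molecules of the two sides at ωB97M-V/def2-TZVP//B3LYP-D3(BJ)/def2-SVP in the gas phase for the methyl member, -51.0 kcal/mol, is lower than that for the nitro member, -49.4 kcal/mol.

Does the C5-O9 distance at the transition state go along with the barrier here?

In this pair the lower barrier in electronic energy above the separated molecules at ωB97M-V/def2-TZVP//B3LYP-D3(BJ)/def2-SVP in the gas phase goes with the longer C5-O9 distance at the transition state.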